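In `O=S(=O)(c1ccccc1)[CH:3]=[N+:9]=[N-:5].C/[CH:7]=[CH:2]\C=O>>C[C@@H:7]1[N:5]=[N:9][C@@H:3](S(=O)(=O)c2ccccc2)[C@@H:2]1C=O`, the carbon C3 carries the phenylsulfonyl group and one hydrogen, and it is bonded to N9, which is bonded in turn to the terminal N5. In the second molecule, C2 carries the aldehyde group and C7 carries the methyl group, and these two carbons are joined by a double bond. Each of the two groups on C3 and C2 therefore stands directly on a reacting atom.

The step drawn here, read from left to right, is a 1,3-dipolar cycloaddition of a diazo compound to an alkene.

Which bonds change? Two bonds form, C3-C2 and N5-C7. C2-C7 drops to a single bond, and C3-N9 drops to a single bond. The product holds a five-membered ring of C3, C2, C7, N5 and N9.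

What does the saddle point look like? There the reacting atoms form a ring of five atoms, and the carbonyl group on C2 is s-cis: its oxygen lies on the same side of its bond to C2 as the double bond C2-C7. The saddle point and the minima on both sides were optimised at B3LYP-D3(BJ)/def2-SVP, and every other level here is a single point on those geometries.

How high is the barrier? The level is B3LYP-D3(BJ)/def2-SVP in the gas phase and the energies are given in electronic energy, unless something else is named; a barrier is counted from the separated molecules. On the geometries' own terms, the step has to pass an 8.1 kcal/mol barrier in electronic energy above the separated molecules at B3LYP-D3(BJ)/def2-SVP in the gas phase.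

What do the single points give? The opening pair starts with a 10.9 kcal/mol barrier in electronic energy above the separated molecules at M06-2X/6-31G(d)//B3LYP-D3(BJ)/def2-SVP in the gas phase. Its second member has a 15.3 kcal/mol barrier in electronic energy above the separated molecules at M06-2X/def2-TZVP//B3LYP-D3(BJ)/def2-SVP in the gas phase. The level that stands alone brings an 11.3 kcal/mol barrier in electronic energy above the separated molecules at PBE0-D3(BJ)/def2-TZVP//B3LYP-D3(BJ)/def2-SVP in the gas phase. The last pair opens with a 12.7 kcal/mol barrier in electronic energy above the separated molecules at ωB97X-D/def2-SVP//B3LYP-D3(BJ)/def2-SVP in the gas phase. Its partner closes the series with a 13.6 kcal/mol barrier in electronic energy above the separated molecules at ωB97X-D/6-311+G(d,p)//B3LYP-D3(BJ)/def2-SVP in the gas phase.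

What lies between the two ends of the step? The starting entry is a reaction energy in electronic energy between the separate, relaxed molecules of the two sides at B3LYP-D3(BJ)/def2-SVP in the gas phase that comes to -35.2 kcal/mol. The opening pair has a reaction energy in electronic energy between the separate, relaxed molecules of the two sides at M06-2X/6-31G(d)//B3LYP-D3(BJ)/def2-SVP in the gas phase that comes to -43.2 kcal/mol. Its second member brings a reaction energy in electronic energy between the separate, relaxed molecules of the two sides at M06-2X/def2-TZVP//B3LYP-D3(BJ)/def2-SVP in the gas phase that comes to -35.6 kcal/mol. Next comes a reaction energy in electronic energy between the separate, relaxed molecules of the two sides at PBE0-D3(BJ)/def2-TZVP//B3LYP-D3(BJ)/def2-SVP in the gas phase that comes to -38.0 kcal/mol. The last pair opens with a reaction energy in electronic energy between the separate, relaxed molecules of the two sides at ωB97X-D/def2-SVP//B3LYP-D3(BJ)/def2-SVP in the gas phase that comes to -41.8 kcal/mol. Its partner ends on a reaction energy in electronic energy between the separate, relaxed molecules of the two sides at ωB97X-D/6-311+G(d,p)//B3LYP-D3(BJ)/def2-SVP in the gas phase that comes to -40.6 kcal/mol.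

How far does each barrier stand from the starting one? In the opening pair, set against B3LYP-D3(BJ)/def2-SVP, M06-2X/6-31G(d)//B3LYP-D3(BJ)/def2-SVP raises the barrier, counted from the separated molecules, by 2.9 kcal/mol, both in electronic energy in the gas phase. For its second member, set against B3LYP-D3(BJ)/def2-SVP, M06-2X/def2-TZVP//B3LYP-D3(BJ)/def2-SVP raises the barrier, counted from the separated molecules, by 7.3 kcal/mol, both in electronic energy in the gas phase. Then, set against B3LYP-D3(BJ)/def2-SVP, PBE0-D3(BJ)/def2-TZVP//B3LYP-D3(BJ)/def2-SVP raises the barrier, counted from the separated molecules, by 3.2 kcal/mol, both in electronic energy in the gas phase. In the last pair, set against B3LYP-D3(BJ)/def2-SVP, ωB97X-D/def2-SVP//B3LYP-D3(BJ)/def2-SVP raises the barrier, counted from the separated molecules, by 4.6 kcal/mol, both in electronic energy in the gas phase. Finally, set against B3LYP-D3(BJ)/def2-SVP, ωB97X-D/6-311+G(d,p)//B3LYP-D3(BJ)/def2-SVP raises the barrier, counted from the separated molecules, by 5.5 kcal/mol, both in electronic energy in the gas phase.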